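`C[C:8](=[CH2:4])[CH-:3][N+:7](Cc1ccccc1)=[CH2:6]>>C[C:8]1=[CH:3][N:7](Cc2ccccc2)[CH2:6][CH2:4]1`

`COc1ccc([N+:7]([CH-:3][C:8](C)=[CH2:4])=[CH2:6])cc1>>COc1ccc([N:7]2[CH:3]=[C:8](C)[CH2:4][CH2:6]2)cc1`

As drawn, from left to right, either reaction is a 1,5-electrocyclisation of a C-vinyl azomethine ylide.

The single change between the two structures is the group on N7. In the benzyl member a methylene carbon links N7 to a phenyl ring; in the 4-methoxyphenyl member a benzene ring is bonded to N7 directly, with the methoxy group on the ring carbon opposite that bond. Each reactant is an open-chain ylide, with a chain of five atoms in the sequence C6, N7, C3, C8, C4. N7 bears the formal positive charge and is double-bonded to the methylene carbon C6. C3 bears the formal negative charge and is bonded to N7 and C8. C8 carries a methyl group and is double-bonded to the methylene carbon C4. In both reactions the two chain ends join: C6-C4 forms, and no bond breaks. C3-C8 rises to a double bond, while C8-C4 and N7-C6 each drop to a single bond. The changed group therefore stands on N7, an atom that forms no new bond itself and lies next to C6, one end of the new bond. Each product is neutral and holds a five-membered ring with one nitrogen atom. Its ring atoms are N7, C3, C8, C4 and C6.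

Both members' barriers are counted from the reactant at its lowest located minimum; two barriers that lie 1.0 kcal/mol or less apart count as too close to call; each structure is optimised at B3LYP-D3(BJ)/def2-SVP, and the harmonic frequencies are computed on it at the same level; the level and the medium stay the same throughout: B3LYP-D3(BJ)/def2-SVP, in the gas phase; a zero-point-corrected energy holds the electronic energy and the zero-point energy of the harmonic vibrations.

The barriers in electronic energy are 9.9 kcal/mol for the benzyl member and 8.4 kcal/mol for the 4-methoxyphenyl member: the two lie 1.5 kcal/mol apart, and the 4-methoxyphenyl member has the lower barrier.

In the zero-point-corrected energy, the benzyl member has a barrier of 9.7 kcal/mol and the 4-methoxyphenyl member one of 8.3 kcal/mol; the 4-methoxyphenyl member's is the lower by 1.4 kcal/mol.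

The change from electronic energy to the zero-point-corrected energy moves the benzyl member's barrier by -0.2 kcal/mol and the 4-methoxyphenyl member's by -0.1 kcal/mol: the gap (the 4-methoxyphenyl member's barrier less the benzyl member's) goes from -1.5 kcal/mol to -1.4 kcal/mol and so moves by 0.1 kcal/mol.

Across 123 counted pairs of 79 reactions in this class, 0.2 kcal/mol is the median size of a barrier's move and 0.1 kcal/mol that of a gap's; eight of ten gaps move by 0.3 kcal/mol or less; where the gap is called in electronic energy, in 61 pairs, the order holds in the zero-point-corrected energy in 61, turns in none and is too close to call in none; the count holds this pair too.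

If a further pair of this class is in question, the gap in electronic energy carries over to the zero-point-corrected energy as it is, within 0.3 kcal/mol in eight cases of ten; a single barrier is another matter: its median move, 0.2 kcal/mol, is at least twice the gap's, 0.1 kcal/mol; the 0.3 kcal/mol comes from the spread of the gaps' moves and holds nothing of the error of the harmonic treatment.

Worked on this pair: a move of 0.1 kcal/mol, within the 0.3 kcal/mol that eight of ten keep; the order of the two holds, with the 4-methoxyphenyl member the lower in electronic energy as in the zero-point-corrected energy.

How often such an estimate holds was counted on some computed cases of the class; for further cases it may hold less often.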